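Student: In `CN(C)[C:3]([O:7][CH2:4][C:2](c1ccccc1)=[CH2:8])=[S:6]>>CN(C)[C:3](=[O:7])[S:6][CH2:8][C:2](c1ccccc1)=[CH2:4]`, which bonds have to be made and broken, and what does each side of the step look like?

Tutor: One bond has to be made, S6-C8, and one has to be broken, O7-C4. As drawn, from left to right, this step is a [3,3] rearrangement of an O-allylic thiono compound to the S-allylic thiolo compound, drawn as one step. The left-hand molecule is built on a chain of six atoms that carry the change. S6 is a sulfur atom double-bonded to C3, and C3 is single-bonded to O7. O7 links C3 to C4, a methylene carbon, and C4 is joined to C2. C2 is double-bonded to C8, a methylene end with two hydrogens. Two groups sit on this chain: C3 carries a dimethylamino group through its nitrogen, and C2 carries a phenyl ring. S6 and C8 stand at the two ends of the chain, with no bond between them on the left. Now read the right-hand molecule. C3-O7 rises to a double bond, which makes O7 a carbonyl oxygen bound to C3 alone. S6-C3 drops to a single bond, and S6 becomes a sulfur bridge between C3 and C8. At the alkene end, C2-C8 drops to a single bond, which leaves C8 a methylene carbon between S6 and C2. C4-C2 rises to a double bond, and C4, with its oxygen gone, is the new methylene end, carrying two hydrogens.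

Both levels are run on one set of geometries, from B3LYP-D3(BJ)/def2-SVP; the comparison is of electronic energies in the gas phase; each reaction energy is taken between the reactant and the product, each at its lowest located minimum. The reaction energy of this step is -12.3 kcal/mol at B3LYP-D3(BJ)/def2-SVP, -13.0 kcal/mol at ωB97M-V/def2-TZVP: a shift of -0.7 kcal/mol. Among the 344 steps counted for this class, the median shift is -1.3 kcal/mol, with eight of ten between -1.9 kcal/mol and -0.8 kcal/mol; among those counted, this step lies over that span. For a further step in this class, its reaction energy at B3LYP-D3(BJ)/def2-SVP less 1.3 kcal/mol stands for the one at ωB97M-V/def2-TZVP, usually to within 0.6 kcal/mol (how far the span above reaches from its median); such a margin covers the move from one level to the other and says nothing of the error left at the second. Applied to this step, the rule turns -12.3 kcal/mol into -13.6 kcal/mol (less 1.3 kcal/mol); the value computed at ωB97M-V/def2-TZVP is -13.0 kcal/mol; 0.6 kcal/mol apart, inside the margin; since the margin is the span's longer side, a step beyond the end nearer the median can still lie inside it.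

How often such an estimate holds was counted on some computed cases of the class; for further cases it may hold less often.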